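`[N-:1]=[N+:2]=[O:7].CCC[C:3]1=[CH:6]CCCC1`

On the alkene, C3 carries a propyl chain and a ring methylene group, and C6, its partner in the double bond of the six-membered ring, carries one hydrogen and a ring methylene group: `[N-:1]=[N+:2]=[O:7].CCC[C:3]1=[CH:6]CCCC1>>CCC[C@:3]12CCCC[C@H:6]1[N:1]=[N:2][O:7]2`. The step drawn here, read from left to right, is a 1,3-dipolar cycloaddition of nitrous oxide to an alkene. Nitrous oxide is drawn as a chain of three atoms, N1, N2 and O7, with a formal negative charge on the terminal N1, a formal positive charge on the central N2, and a double bond on each side of N2. Two bonds form: O7-C3, joining the terminal oxygen to the carbon with the propyl chain, and N1-C6, joining the terminal nitrogen to the carbon with the hydrogen. C3-C6 drops to a single bond, and O7-N2 drops to a single bond. The product holds a new five-membered ring of C3, C6, N1, N2 and O7, fused to the six-membered carbocycle along C3-C6. C3 now bears O7, C6 bears N1 and its hydrogen, and both carbons are drawn as stereocentres; the formal charges are gone. The geometries come from B3LYP-D3(BJ)/def2-SVP; the barriers, electronic energies in the gas phase, count from the separated molecules. -3.4 kcal/mol: by so much this step's barrier moves from M06-2X/def2-TZVP, 32.0 kcal/mol, to ωB97M-V/def2-TZVP, 28.6 kcal/mol. That move has a median of -2.9 kcal/mol in its class (284 steps computed alike) and runs from -3.3 kcal/mol to -2.6 kcal/mol in eight of ten: this step lies under the lower end of that span. The ωB97M-V/def2-TZVP barrier of a next step computed alike is estimated from its M06-2X/def2-TZVP barrier by adding the class's median, and 0.4 kcal/mol is the allowance: eight of ten or more of the counted steps lay inside. Left as it stands, this step's 32.0 kcal/mol at M06-2X/def2-TZVP lies 3.4 kcal/mol from its barrier at ωB97M-V/def2-TZVP; adding the median gives 29.1 kcal/mol and leaves 0.5 kcal/mol: outside the allowance. The 284 steps counted include this step.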